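Which groups sit on the reacting atoms as drawn in `CC(C)/[CH:6]=[S+:3]/[O-:8].Brc1ccc([CH:1]=[CH2:7])cc1>>CC(C)[C@@H:6]1[S:3][O:8][C@@H:1](c2ccc(Br)cc2)[CH2:7]1`? On the sulfine `CC(C)/[CH:6]=[S+:3]/[O-:8]`, C6 carries an isopropyl group and one hydrogen. On the alkene `[CH2:7]=[CH:1]c1ccc(Br)cc1`, C1 carries a para-bromophenyl group and one hydrogen, and C7 is a methylene end with two hydrogens.

As drawn, from left to right, this step is a 1,3-dipolar cycloaddition of a sulfine (a thiocarbonyl oxide) to an alkene.

What does each molecule offer at its reacting atoms? The sulfine offers a chain of three atoms: C6, S3 and O8. C6 is double-bonded to S3, S3 carries the formal positive charge, and O8, single-bonded to S3, carries the formal negative charge. The alkene offers its double bond, C7-C1.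

Which bonds change? Two bonds form, and each joins one end of the chain to one end of the alkene. C6-C7 forms, a new bond between the carbon that bears the isopropyl group and the methylene end. O8-C1 forms, a new bond between the oxygen and the carbon that bears the para-bromophenyl group. In the same step, C6-S3 drops to a single bond and C7-C1 drops to a single bond. S3-O8 is drawn single on both sides.

What is new in the product `CC(C)[C@H:6]1[CH2:7][C@H:1](c2ccc(Br)cc2)[O:8][S:3]1`? A saturated ring of five atoms now holds sulfur and oxygen side by side, and the formal charges are gone. C6 and C1 are each a stereocentre as drawn, and C1 now bears oxygen beside its para-bromophenyl group.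

What shape do the reacting atoms take at the saddle point? They form a ring of five atoms, and the transition state is exo.

Barriers from the separated molecules, in electronic energy, in the gas phase, on geometries optimised at B3LYP-D3(BJ)/def2-SVP. From M06-2X/def2-TZVP to ωB97M-V/def2-TZVP this step's barrier goes from 17.0 kcal/mol to 17.6 kcal/mol: by +0.6 kcal/mol. The 423 steps of its class computed alike show +0.3 kcal/mol in the median for that change, eight of ten between -0.3 kcal/mol and +0.8 kcal/mol: this step lies inside that span. The class's median move, +0.3 kcal/mol, is small: what counts on a next step of this class computed alike is the allowance: the barrier at M06-2X/def2-TZVP with the median added came within 0.6 kcal/mol of the barrier at ωB97M-V/def2-TZVP in eight of ten or more of these steps. This step's own sum, 17.3 kcal/mol, misses its barrier at ωB97M-V/def2-TZVP by 0.3 kcal/mol: within the allowance.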